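Two cyano groups and one trifluoroacetyl group are the substituents on view in this reaction: `O=C(C(F)(F)F)[C:5]1=[CH:11][CH2:7][CH2:10][CH:9]=[CH:8]1.N#C/[CH:1]=[CH:13]/C#N>>O=C(C(F)(F)F)[c:5]1[cH:11][cH:7][cH:10][cH:9][cH:8]1.N#C[CH2:1][CH2:13]C#N`. As drawn, from left to right, this step is a transfer of two hydrogens from a dihydroarene to an alkene, drawn as one step.

What does the dihydroarene offer? In `O=C(C(F)(F)F)[C:5]1=[CH:11][CH2:7][CH2:10][CH:9]=[CH:8]1` six carbons form the ring. C7 and C10 are neighbouring ring methylene carbons, and each carries one named hydrogen: H7 on C7 and H10 on C10. Neither carbon bears a substituent. The two double bonds of the ring are C5-C11 and C9-C8, with C11 next to C7 and C9 next to C10. The trifluoroacetyl group stands on C5, two ring bonds from C7 and three from C10.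

What does the alkene offer? In `N#C/[CH:1]=[CH:13]/C#N` C1 and C13 are joined by a double bond. Each of these carbons bears one hydrogen and one cyano group, and the two cyano groups are trans as drawn.

Which bonds change at the hydrogens? H7 passes from C7 to C1: H7-C7 breaks and H7-C1 forms. H10 passes from C10 to C13: C10-H10 breaks and H10-C13 forms. Two bonds to hydrogen are lost and two are made, and C1-C13 drops to a single bond.

Which bonds change in the ring? C7-C10, C7-C11, C10-C9 and C5-C8 gain double-bond character, and C5-C11 and C9-C8 cease to be drawn as separate double bonds.

What is new in the products? `O=C(c1ccccc1)C(F)(F)F` has a benzene ring, with the trifluoroacetyl group on it. In `N#C[CH2:1][CH2:13]C#N` C1 and C13 are methylene carbons joined by a single bond, each bearing its cyano group.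

On geometries from B3LYP-D3(BJ)/def2-SVP throughout: electronic energies in the gas phase, with barriers from the separated molecules. This step's barrier is 30.6 kcal/mol at M06-2X/def2-TZVP and 31.9 kcal/mol at ωB97M-V/def2-TZVP: it moves by +1.3 kcal/mol. The class's own record, 33 steps computed alike: a median move of +1.3 kcal/mol, eight of ten from +0.9 kcal/mol to +1.7 kcal/mol: this step lies inside that span. What to allow for on a next step of this class computed alike: 0.4 kcal/mol around the barrier at M06-2X/def2-TZVP with the class's median added, as in eight of ten or more of these steps. For this step too the sum came within the allowance: 31.9 kcal/mol, 0.0 kcal/mol from its barrier at ωB97M-V/def2-TZVP; with nothing added the two barriers lie 1.3 kcal/mol apart; this step is one of the 33 steps counted.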